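Start from the drawn structures: `CC[O:7][C:5]CC(F)F.C1CC1[SiH3:4]>>CC[O:7][C@H:5](CC(F)F)[SiH2:4]C1CC1`. C5 carries the ethoxy group through O7, and a methylene that leads on to a difluoromethyl end. It bears no hydrogen. Si4 carries a cyclopropyl group, H4 and two further hydrogens.

Partner A is `CC[O:7][C:5]CC(F)F`, which bears C5 and O7, and partner B is `[SiH3:4]C1CC1`, which bears Si4 and H4. The step drawn here, read from left to right, is an insertion of a singlet carbene into the Si-H bond of a hydrosilane.

Which bonds have to change? C5-Si4 forms and C5-H4 forms, while Si4-H4 breaks. In the product, C5 has four different neighbours: O7, the fluorinated chain, Si4 and the former H4.

How long are these three bonds at the saddle point? The optimised structure has C5-Si4 at 2.33 Å and C5-H4 at 2.09 Å and Si4-H4 at 1.53 Å at the transition state. The path opens with an Si4-H4 distance of 1.49 Å at the reactant end of the path. For comparison, it ends with a C5-Si4 distance of 1.91 Å at the product end of the path and a C5-H4 distance of 1.11 Å.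

How far has each bond come by then? The bond orders are of Wiberg's kind, in the IAO basis and the charges are IAO charges. In the calculation, C5-Si4 stands at 34% of its change in bond order at the transition state, C5-H4 stands at 13% of its change in bond order and Si4-H4 stands at 16% of its change in bond order. C5-Si4 is further along than C5-H4 at the transition state, and C5-Si4 is further along than Si4-H4 at the transition state. The three forming and breaking bonds have made 21% of their change in bond order on average at the transition state, and the transition state is early.

What of the bond from C5 to its oxygen neighbour? The O7-C5 bond is drawn single on both sides, and the saddle point has a bond order of 1.42 for O7-C5 at the transition state.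

Which motion carries the structure across the saddle point? The computed vibrations include a single imaginary frequency of 110i cm-1. Of the stretching of the three forming and breaking bonds in the imaginary mode, C5-Si4 makes up 62%, and of the stretching of the three forming and breaking bonds in the imaginary mode, C5-H4 makes up 37%.

Which partner gives electrons? Partner A has given up 0.08 e of charge at the transition state, and partner B has taken up 0.08 e of charge at the transition state. Do the frontier orbitals single out one direction for that flow? The gap from the HOMO of partner A to the LUMO of partner B at B3LYP-D3(BJ)/def2-SVP, 6.7 eV, and the gap from the HOMO of partner B to the LUMO of partner A at B3LYP-D3(BJ)/def2-SVP, 6.7 eV, are about the same.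

What does it cost to bend each partner into shape? What follows is electronic energy at B3LYP-D3(BJ)/def2-SVP in the gas phase, with each barrier counted from the complex of the two partners, wherever nothing else is named. The electronic distortion energy of partner A at B3LYP-D3(BJ)/def2-SVP in the gas phase, 0.9 kcal/mol, is smaller than that of partner B, 5.5 kcal/mol. Against that cost stands an electronic interaction energy of -9.8 kcal/mol between the two distorted partners at the transition state at B3LYP-D3(BJ)/def2-SVP in the gas phase.

How high is the barrier? In the calculation, the barrier in electronic energy above the complex of the two partners in the gas phase, always with the saddle point and the minima on both sides as optimised at B3LYP-D3(BJ)/def2-SVP, comes to 1.5 kcal/mol at B3LYP-D3(BJ)/def2-SVP, 3.3 kcal/mol at B3LYP/6-31G(d), 1.4 kcal/mol at B3LYP-D3(BJ)/6-31G(d) and 3.4 kcal/mol at ωB97X-D/6-311+G(d,p).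

Where does the step end? The path finishes with a reaction energy that comes to -68.7 kcal/mol between the minima at the two ends of the path, in electronic energy at B3LYP-D3(BJ)/def2-SVP in the gas phase.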